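The forecaster had the drawn structures and the list of bonds that change, and it had no number from any calculation. It saw no energy, no length and no bond order. The step in front of it was this: `CC(C)(C)[C@@H:1]1[CH:6]=[CH:8][CH2:4][S@:9](=O)[O:3]1>>CC(C)(C)/[CH:1]=[CH:6]\[CH:8]=[CH2:4].O=[S:9]=[O:3]`. The step drawn here, read from left to right, is a retro-hetero-Diels-Alder loss of sulfur dioxide from a sultine to a diene.

Read the left side atom by atom. The ring has six members. C1 carries the tert-butyl group and is joined to O3 and to C6. O3 is joined to S9, which also carries a further oxygen. S9 is joined to the methylene carbon C4. C4 is joined to C8, and C8 is double-bonded to C6, which closes the ring. On the right stand the open diene and sulfur dioxide. C4-S9 and C1-O3 break. C4-C8 and C6-C1 rise to double bonds, C8-C6 drops to a single bond, and O3-S9 rises to a double bond.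

The forecaster mistakenly reasoned that the forming diene would already have one double bond in place, when in fact both of its double bonds are new, and it also reasoned that sulfur dioxide would leave as a very stable small molecule. From that it expected a barrier that heat could reach. The forecaster thought the carbon-sulfur bond long and weak by nature. The forecaster expected the sulfur lone pair and the developing sulfur-oxygen double bond to help that bond loosen, and it expected C4-S9 to be stretched a long way at the transition state. The forecaster thought the carbon-oxygen bond at C1 shorter and stronger. It reasoned that the tert-butyl group would feed electron density into C1 as the bond lengthened, and it reasoned that flattening C1 toward an alkene carbon would ease the squeeze against the ring oxygen. So C1-O3 should also be stretched a good deal at the transition state. The forecaster concluded that the transition state would be central.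

Now to the calculation. As for the energy scale, energies are given in electronic energy at ωB97M-V/def2-TZVP//B3LYP-D3(BJ)/def2-SVP in the gas phase, unless something else is named, and a barrier is counted from the minimum at the reactant end of the path. The transition state computed for this step is the exo one. For the whole change from the sultine to the diene and sulfur dioxide, the calculation gives a 13.9 kcal/mol reaction energy in electronic energy between the minima at the two ends of the path at ωB97M-V/def2-TZVP//B3LYP-D3(BJ)/def2-SVP in the gas phase. How high is the climb on the way there? On the geometries optimised at B3LYP-D3(BJ)/def2-SVP, the saddle point's and those of the minima on both sides, the barrier in electronic energy above the minimum at the reactant end of the path in the gas phase comes to 24.6 kcal/mol at B3LYP-D3(BJ)/def2-SVP, 24.2 kcal/mol at B3LYP-D3(BJ)/6-31G(d), 33.7 kcal/mol at M06-2X/6-311+G(d,p), 35.3 kcal/mol at M06-2X/6-31G(d) and 31.5 kcal/mol at ωB97M-V/def2-TZVP. The blind forecast of 28.0 kcal/mol for the barrier in electronic energy above the minimum at the reactant end of the path at ωB97M-V/def2-TZVP//B3LYP-D3(BJ)/def2-SVP in the gas phase came out 3.5 kcal/mol too low.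

A bench chemist asks next about solvent. Going from the gas phase to the SMD (solvation model based on density) continuum model of toluene at B3LYP-D3(BJ)/def2-SVP, in electronic energy, moves the barrier, counted from the reactant at its lowest located minimum, by 0.2 kcal/mol, which counts as about the same. The second solvent comes next: going from the gas phase to the SMD (solvation model based on density) continuum model of acetonitrile at B3LYP-D3(BJ)/def2-SVP, in electronic energy, moves the barrier, counted from the reactant at its lowest located minimum, by 0.6 kcal/mol, which counts as about the same.

Now the two bonds that break. On the sulfur side, the path runs from C4-S9 measuring 1.88 Å at the reactant end of the path to C4-S9 measuring 2.34 Å at the transition state. The forecast of 2.45 Å for C4-S9 came out 0.11 Å too long, which counts as a hit. The oxygen side has C1-O3 measuring 1.45 Å at the reactant end of the path, then C1-O3 measuring 2.05 Å at the transition state. The forecast of 2.05 Å for C1-O3 came out exactly right, which counts as a hit.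

The same bonds can also be read by their electrons. Charges are IAO charges and bond orders are Wiberg bond orders in the IAO basis, at B3LYP-D3(BJ)/def2-SVP. The two breaking bonds stand at a C4-S9 bond order of 0.39 at the transition state and a C1-O3 bond order of 0.32. The carbon chain of the coming diene carries a C4-C8 bond order of 1.42, a C6-C1 bond order of 1.37 and a C8-C6 bond order of 1.45. The sulfur dioxide fragment has an O3-S9 bond order of 1.15. On the departing oxygen the calculation has a charge of -0.57 e on O3 at the reactant end of the path, then a charge of -0.70 e on O3 at the transition state.

How does the path run, and where on it does the top lie? Along the path the bonds change in one stage, with a synchronicity of 0.94 at the transition state. C4-S9 has made 57% of its change in bond order at the transition state. On the oxygen side, C1-O3 has made 65% of its change in bond order. The two breaking bonds have made 61% of their change in bond order on average. The blind forecast that the transition state would be central does not hold: this is a late transition state.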